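`[CH2:7]1[CH2:2][N:1]([CH2:8]C)[CH2:4][CH2:6][N:3]1[CH2:5]C(=O)Nc1ccc2c(c1)nc(-c1ccc(cc1)C(C)(C)C)o2`

Look first at what hangs on the ring: an ethyl group on N1, entered through C8, and on N3 the methylene C5, which leads to an amide and on to a benzoxazole carrying a tert-butylphenyl group. Here is the whole molecule: `[CH2:7]1[CH2:2][N:1]([CH2:8]C)[CH2:4][CH2:6][N:3]1[CH2:5]C(=O)Nc1ccc2c(c1)nc(-c1ccc(cc1)C(C)(C)C)o2` The moving part is C2-C7-N3-C6-C4-N1, and the bond from N1 to C2 closes it into the ring. No bond forms or breaks: this is a piperazine ring passing out of its chair. Which chair do you start from? C5 on N3 is equatorial and C8 on N1 is equatorial in the starting chair. The source of the coordinates and energies is a neural network potential named OrbMol v2.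

The forecaster reasoned from the drawing alone. The forecaster took this chair for a cyclohexane chair with somewhat softer torsions, and judged that the shorter carbon–nitrogen bonds were offset by nitrogens that carry no axial hydrogens and can adjust their shape during the motion, which put the barrier near or slightly below the carbocyclic value. The highest point was pictured as half-chair-like, with the C2-C7 and C6-C4 segments forced towards eclipsing. The start looked like the best chair, with no axial penalty to release, and the ethyl group seemed able to rotate away, while the amide hydrogen lying near the N3 lone pair was taken to survive in both shapes and largely cancel out. The benzoxazole and tert-butylphenyl groups seemed too remote to matter. The twist-boat was thought to keep some torsional strain and gauche crowding, with flagpole contacts eased by the nitrogen lone pairs, which placed it near the carbocyclic gap or a little above.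

The potential imitates ωB97M-V with def2-TZVPD. Where does the ring go? From the chair the ring goes over to a twist-boat. Gas-phase electronic energy is meant, counted from the first minimum. How steep is the way up? The ring makes a climb of 11.9 kcal/mol to the saddle point. The barrier rests on a single starting conformer. You can now judge the forecast: the guess for the barrier, 10.5 kcal/mol, came out 1.4 kcal/mol too low. What does the ring look like up there? At the top of the barrier the total pucker of the ring comes to 0.56 Å; it is 0.59 Å in the chair and 0.73 Å in the twist-boat. The angle sum at N1 reads 342° at the top of the barrier, against about 340° in the chair and about 345° in the twist-boat. And where does it settle? The end lies 7.4 kcal/mol above the start. That leaves a return barrier of 4.5 kcal/mol. For end minus start the forecast was 6.0 kcal/mol, 1.4 kcal/mol too low. This is the first leg of a ring inversion; the way on to the other chair was not computed.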